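`COC[C@H:2]([C:4](C)=[O:1])[Si:8](C)(C)C`

On C2 of this ketone sit a trimethylsilyl group, a methoxymethyl arm and one hydrogen, and right next to it stands the carbonyl carbon C4, which carries a methyl group and the oxygen O1. The reaction as drawn is `COC[C@H:2]([C:4](C)=[O:1])[Si:8](C)(C)C>>COC/[CH:2]=[C:4](\C)[O:1][Si:8](C)(C)C`. Left and right hold the same atoms: nothing is added, nothing leaves, and neither side carries a formal charge.

Start at the silicon. In the ketone Si8 is bonded to C2, and O1 carries nothing but C4. In the product Si8 sits on O1 and C2 has no silicon on it. The route from C2 to O1 runs through C4, so the silyl group crosses from the carbon next to the carbonyl onto the carbonyl oxygen. A silicon-carbon bond has to break and a silicon-oxygen bond has to form, and both belong to the one silicon atom.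

Then look at the rest of the skeleton. The ketone carbonyl is gone: C4 holds O1 by a single bond, and C2 and C4 share the double bond. What comes out is a silyl enol ether, its oxygen capped by silicon. C2 is a stereocentre as drawn in the ketone; in the product it is an alkene carbon bearing its hydrogen and the methoxymethyl arm, and the stereocentre has vanished. The methyl group on C4, the methoxy oxygen and the three methyl groups on silicon change no bond.

How high is the barrier for this transfer? Energies are electronic, at B3LYP-D3(BJ)/def2-SVP; the barrier is counted from the minimum at the reactant end of the path; each number in a solvent rests on single points at the gas-phase geometries and is set against the gas phase; 0.5 kcal/mol or less counts as about the same. For the shift of Si8 from C2 to O1, the calculation finds a barrier of 31.8 kcal/mol in the gas phase. For acetonitrile, the conductor-like model raises the barrier by 1.7 kcal/mol; SMD raises it by 1.4 kcal/mol. For toluene, the conductor-like model raises the barrier by 0.9 kcal/mol; SMD raises it by 0.7 kcal/mol. Acetonitrile leaves the barrier 0.8 kcal/mol above where toluene leaves it, both in the conductor-like model. The charges are IAO charges. The labelled atoms as drawn are the carbonyl oxygen O1, the silicon-bearing carbon C2, the carbonyl carbon C4 and the silicon Si8; at them Si8-O1 forms, Si8-C2 breaks, C2-C4 rises to a double bond and C4-O1 drops to a single bond. The labelled atoms bear 0.11 e more charge, whatever its sign, at the transition state than at the reactant end of the path. Of every 100 steps computed alike whose labelled atoms bear over 0.10 e more charge, signs aside, at the transition state, acetonitrile in the conductor-like model lowers the barrier in 73, leaves it about the same in 20 and raises it in 7: this step is one of the 7 with the higher barrier; in SMD acetonitrile raises this step's barrier.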